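Let us put the methoxymethyl case on the board: `COC[N:5]=[N+:2]=[N-:9].CS(=O)(=O)[C:6](C)=[CH2:3]>>COC[N:5]1[N:2]=[N:9][CH2:3][C@:6]1(C)S(C)(=O)=O`. Now look at what surrounds the reacting atoms. N5 carries the methoxymethyl group, and C6 carries a methyl group and the methylsulfonyl group. C3 is a plain methylene end, and N9 is the azide terminus with no group on it. Two bonds form, N5-C6 and N9-C3, and a five-membered ring closes.

For the second member we swap one thing: the group on N5 becomes a methyl, which gives the azide `CN=[N+]=[N-]`, and the alkene `C=C(C)S(C)(=O)=O` stays as it is. The change therefore sits directly on an atom that gains a bond, with the oxygen of the methoxymethyl group one carbon further out.

What should that swap do? The forecaster reasoned that the oxygen would make the methoxymethyl azide a somewhat weaker donor toward the sulfonyl alkene. The forecaster expected that effect alone to raise the methoxymethyl barrier by a modest amount. It reasoned that contacts of the larger group with the sulfone should recover part of that penalty. The forecaster concluded that the two barriers would be effectively the same, with a small residual favouring methyl.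

The setting, unless another is named: electronic energy, ωB97M-V/def2-TZVP//B3LYP-D3(BJ)/def2-SVP, the gas phase, with a barrier measured from the separated molecules. The blind forecast that the two barriers would come out about the same does not hold: the barrier in electronic energy above the separated molecules at ωB97M-V/def2-TZVP//B3LYP-D3(BJ)/def2-SVP in the gas phase for the methoxymethyl member, 16.7 kcal/mol, is higher than that for the methyl member, 15.6 kcal/mol. As to the size of the gap, the blind forecast of 0.6 kcal/mol for the gap between the two barriers in electronic energy above the separated molecules at ωB97M-V/def2-TZVP//B3LYP-D3(BJ)/def2-SVP in the gas phase came out 0.5 kcal/mol too small. Reading across the board from one member to the other, the barrier in electronic energy above the separated molecules at ωB97M-V/def2-TZVP//B3LYP-D3(BJ)/def2-SVP in the gas phase of the methoxymethyl member lies 1.1 kcal/mol above that of the methyl member.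

Now we turn to the transition states. The group stands on N5. The next bond to ask about is N5-C6, and then N9-C3 at the other end of the azide. With the methyl member on the left of the board, N9-C3 at the transition state of the methyl member, 2.02 Å, is shorter than N5-C6, 2.14 Å. On the right we write the methoxymethyl member, where N5-C6 at the transition state of the methoxymethyl member, 2.12 Å, is longer than N9-C3, 2.02 Å.

Bond orders are Wiberg bond orders in the IAO basis, at B3LYP-D3(BJ)/def2-SVP. Setting the two saddle points side by side, the two members are about the same in the N5-C6 distance, the N9-C3 distance, the mean share of their change in bond order that the two forming bonds have made and the synchronicity, all at the transition state. As for the place on the path, the transition state is early in both members.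

Where does the step end? In the triazoline rings, the reaction energy in electronic energy between the separate, relaxed molecules of the two sides at ωB97M-V/def2-TZVP//B3LYP-D3(BJ)/def2-SVP in the gas phase for the methyl member, -32.9 kcal/mol, and that for the methoxymethyl member, -33.0 kcal/mol, are about the same. Last on the board, we write the barriers from the geometry calculation: the barrier in electronic energy above the separated molecules at B3LYP-D3(BJ)/def2-SVP in the gas phase for the methyl member, 7.5 kcal/mol, and that for the methoxymethyl member, 8.1 kcal/mol, are about the same.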